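The bonds to be made and broken are named by the atom labels of the reaction `CO[C@@H](C)C[CH2:6][OH:9]>>CO[C@@H](C)C[CH:6]=[O:9].[H][H]`. A hydrogen-hydrogen bond forms, a carbon-hydrogen bond breaks, a hydrogen-oxygen bond breaks and a carbon-oxygen single bond becomes a double bond: this pattern the step shares with the other members of its class, steps that start from one molecule, all from two public data sets, all recomputed at one level. The class takes in which changing bonds share an atom and leaves out all else in a structure; in size the members go up to 9 non-hydrogen atoms. The reactant is a single uncharged molecule, a primary alcohol with a chain of four carbons. O9 is the hydroxyl oxygen: it bears H9 and is joined to C6 by a single bond. C6 is a methylene carbon at the end of the chain, and it bears H6, a second hydrogen without a label, and the next chain carbon. That neighbour is a further methylene group, and it leads to a stereocentre that carries a methyl group and a methoxy group, two bonds away from C6. The two hydrogens that are lost from the alcohol stand on adjacent atoms, H6 on C6 and H9 on O9. The C6-H6 bond and the O9-H9 bond break, and the new bond H6-H9 forms between those two hydrogens. At the saddle point the reacting atoms C6, H6, H9 and O9 form a ring of four atoms. Two molecules result: dihydrogen, and an aldehyde in which C6-O9 rises to a double bond, C6 now bears one hydrogen and the chain, and O9 bears no hydrogen. Both barriers count from the minimum at the reactant end of the path, at B3LYP-D3(BJ)/def2-SVP, with geometries and harmonic frequencies of that level, as an ideal gas at 298.15 K and 1 atm; in this class one molecule passes through the saddle point. Zero-point energy, thermal enthalpy and entropy all change on the way up; the first two changes, and minus the temperature times the third, make the electronic barrier a free energy of activation. A correction of -6.7 kcal/mol leads from this step's barrier of 95.4 kcal/mol in electronic energy to 88.7 kcal/mol in free energy. -0.3 kcal/mol is the entropy term by itself: translation and nearly all rotation of the single molecule carry through to the saddle point unchanged. 102 steps counted for the class: a median correction of -5.9 kcal/mol, four in five between -6.9 kcal/mol and -5.4 kcal/mol; this step's correction lies inside that range. To estimate a further step of this class, take 5.9 kcal/mol off its electronic barrier and expect to be within 1.0 kcal/mol, as for at least four in five counted steps. The rule's answer for this step is 89.5 kcal/mol, the calculated barrier 88.7 kcal/mol; they part by 0.8 kcal/mol: inside the margin.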